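How far along its path does the saddle point of this step lie, and does that go with the other steps of its class?

Let us start at the reactant end of the path, before any bond has started to change, and read the step from its structures: `CC(C)O[C@H:7](C)[C:1](=O)[N:9]=[N+:4]=[N-:6]>>CC(C)O[C@H:7](C)[N:9]=[C:1]=O.[N:4]#[N:6]`. On the left stands one molecule, an acyl azide. On the right stand two, an isocyanate and a molecule of dinitrogen. The step drawn here, read from left to right, is a Curtius rearrangement.

Take the left side atom by atom. C1 is the carbonyl carbon. It carries its doubly bonded oxygen, and it has two other neighbours: C7 on one side and N9 on the other. N9 opens the azide chain, N9, N4 and N6 in a row, with the positive formal charge on N4 and the negative one on N6. N9 bears no other group. C7 is a stereocentre as drawn. It bears a hydrogen, a methyl group and the oxygen of an isopropoxy group, and its fourth bond goes to C1.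

Now compare the two ends of the step, bond by bond. On the right, C7 is attached to N9, and C1 has lost its link to C7. So C7-N9 forms and C7-C1 breaks: the carbon that bears the methyl and isopropoxy groups passes from C1 to N9. It takes its hydrogen and both groups with it, and the only neighbour of C7 that changes is the one at that fourth bond. N9-N4 breaks as well, and that leaves N4 and N6 as the dinitrogen molecule. Two bonds thus break and one forms. Two other bonds change their order: C1-N9 rises to a double bond, and N4-N6 rises to a triple bond. The carbonyl oxygen stays on C1, and the isocyanate ends up as the chain of N9, C1 and that oxygen. Both products are drawn neutral, with the formal charges of the azide gone.

The three bonds to watch along the path are therefore C7-N9, C7-C1 and N9-N4, and the question is how far they have come at the saddle point.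

At B3LYP-D3(BJ)/def2-SVP in the gas phase: electronic energies, counted from the minimum at the reactant end of the path; a bond's progress is the share made of its change in Wiberg bond order between the path's two ends. The step has a barrier of 33.2 kcal/mol and a reaction energy of -52.0 kcal/mol. The saddle point in numbers: C7-N9 2.26 Å (bond order 0.11), C7-C1 1.64 Å (bond order 0.72) and N9-N4 1.73 Å (bond order 0.55). There the three forming and breaking bonds have come 32% of their way on the mean; in its class, 165 steps computed alike, the median is 35% and eight of ten lie between 33% and 36%: this step lies at the lower edge of that span, within a point of its end. Up to a reaction energy of -47.7 kcal/mol, their median, these steps make up the more downhill half, with saddle points at a median of 35%; the other half at 35%: within a point of each other: in this class the two halves do not part; this step is of the more downhill half. Beside two other classes computed alike, from the most downhill on, each with its median reaction energy and the median of how far the bonds have come at its saddle points: this step's own class, 165 steps: -47.7 kcal/mol, 35%; 2,117 steps of the kind a Claisen-type [3,3]-sigmatropic rearrangement of an allyl vinyl or allyl aryl ether, sulfide or amine: -16.3 kcal/mol, 44%; 54 steps of the kind an ester pyrolysis (syn elimination of an acid from a carboxylic or carbonic ester): +9.6 kcal/mol, 53%. Eight of ten or more of the steps of this step's class keep within 2 points of its median; allow for as much on a next step of the class. For steps of this kind the more reliable ωB97M-V/def2-TZVP puts the reaction energy about 8 kcal/mol lower than B3LYP-D3(BJ)/def2-SVP does, which would make it about -60 kcal/mol for this step. ωB97M-V/def2-TZVP also gives this step a barrier of 27.3 kcal/mol. At ωB97M-V/def2-TZVP the median reaction energy for this step's class would be about -56 kcal/mol in place of -47.7 kcal/mol.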